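`c1[cH:1][c:7](c(O)cc1)[NH:4][C:5](/[C:6](C#N)=C/c1cc(c(cc1)O)OC)=[O:2]`

This molecule has two benzene rings, joined by a chain of alkene, carbonyl and amide nitrogen. The first ring carries a methoxy group and a hydroxyl group on neighbouring carbons, and its alkene arm ends at C6, which also holds a cyano group. C6 is bonded to the carbonyl carbon C5, C5 to N4, and N4 to C7 of the second ring, where a hydroxyl group sits on the neighbouring ring carbon. Here is the drawing: `c1[cH:1][c:7](c(O)cc1)[NH:4][C:5](/[C:6](C#N)=C/c1cc(c(cc1)O)OC)=[O:2]`. Watch the bond C5-N4, with H4 and C7 on its nitrogen end and O2 on its carbon end. No bond forms or breaks: this is a turn about the carbon-nitrogen bond in an N-aryl amide. The side of O2 is held by C7 in the starting form and by H4 in the final form.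

The forecaster treated C5-N4 as an amide bond with some double-bond character, and reasoned that turning it would break the overlap of the nitrogen lone pair with the carbonyl. The aryl ring on N4 and the cyano-bearing alkene at C6 each seemed to weaken that overlap a little, which pointed to a barrier somewhat below that of a simple alkyl amide. Against this, the ortho hydroxyl group appeared able to donate a hydrogen bond to O2 in the starting form, with the ring lying almost in the amide plane and H4 finding a weak contact with the nitrile. Rotation would lose that hydrogen bond and the amide resonance together, and the forecaster added something to the barrier for that loss. In the final form H4 would sit beside O2 and the ring would be pushed toward C6, twisting out of plane at a cost in conjugation and steric strain, with little to compensate, and the end was placed well above the start. At the saddle, the nitrogen was pictured going pyramidal and C5-N4 becoming almost a single bond.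

OrbMol v2 (a neural network potential) provided coordinates and energies. At the top of the barrier C5-N4 is 1.45 Å; it is 1.36 Å in the starting form and 1.37 Å in the final form. For the axis at the transition state the forecast came to 1.44 Å, 0.01 Å too short. Gas-phase electronic energy is meant, counted from the starting minimum. The turn climbs over a 14.7 kcal/mol barrier. The path started from a single starting conformer. The forecast of 18.0 kcal/mol for the barrier was 3.3 kcal/mol too high. The end lies 2.6 kcal/mol above the start, which leaves a return barrier of 12.1 kcal/mol. The guess for end minus start, 7.0 kcal/mol, lay 4.4 kcal/mol too high.

Now follow the two groups on N4 through the turn. The torsion O2-C5-N4-H4 is about 180° in the starting form, 56° at the top of the barrier and about 0° in the final form. The torsion angle O2-C5-N4-C7 reads -69° at the top of the barrier, against about -5° in the starting form and about -160° in the final form. At the top of the barrier both groups on N4 lean toward O2, one on each face of the carbonyl plane. At the top of the barrier the angle sum at N4 comes to about 335°; it is 359° in the starting form and 357° in the final form. C5-C6 is 1.49 Å at the top of the barrier, against 1.51 Å in the starting form and 1.50 Å in the final form. The potential aims to copy ωB97M-V with def2-TZVPD. N4-C7 turns as well on the way, and the departure from flat about N4-C7 reads about 40° at the top of the barrier, against about 70° in the starting form and about 50° in the final form. The guess that the ring starts almost in the amide plane did not hold for this conformer: the ring is more twisted at the start than at the end. Only one of the two ways over the top was calculated.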